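`CC(=O)N(C)[C@H:6](C)[CH2:9][N+:4](C)(C)[O-:8]`

What does this amine oxide do in the step drawn, and what barrier does the calculation give for it? C6 carries H6, a methyl group and the nitrogen of a tertiary amide, which also bears an acetyl group and a methyl group; C6 is a stereocentre as drawn. Its neighbour C9 is a methylene carbon bound to N4, and N4 carries two methyl groups, the formal positive charge and O8, which holds the formal negative charge. The reaction as drawn is `CC(=O)N(C)[C@H:6](C)[CH2:9][N+:4](C)(C)[O-:8]>>CC(=O)N(C)[C:6](C)=[CH2:9].C[N:4](C)[OH:8]`. As drawn, from left to right, this step is a Cope elimination. O8 and H6 are linked through N4, C9 and C6 in the reactant. The new bond H6-O8 forms between these two atoms. H6-C6 breaks, and C9-N4 breaks, so one molecule gives two. In `[CH2:9]=[C:6](C)N(C)C(C)=O`, C6-C9 rises to a double bond: C6 is no longer a stereocentre, and C9 is a terminal methylene carbon. In `C[N:4](C)[OH:8]`, N4 is a neutral nitrogen, and O8 is the oxygen of a hydroxyl group.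

Gas phase, electronic energies, barriers from the reactant at its lowest located minimum; the geometries come from B3LYP-D3(BJ)/def2-SVP. -0.9 kcal/mol: by so much this step's barrier moves from M06-2X/def2-TZVP, 29.8 kcal/mol, to ωB97M-V/def2-TZVP, 28.9 kcal/mol. For that change the class's median is -0.7 kcal/mol over 81 steps computed alike; eight of ten lie between -1.0 kcal/mol and 0.0 kcal/mol; this step lies inside that span. For a next step of this class computed alike, add the class's median to its barrier at M06-2X/def2-TZVP and allow 0.7 kcal/mol either way for the barrier at ωB97M-V/def2-TZVP: the sum lay that near in eight of ten or more of the steps counted. Taken as it is, this step's barrier at M06-2X/def2-TZVP misses the one at ωB97M-V/def2-TZVP by 0.9 kcal/mol; with the median added the sum reads 29.1 kcal/mol and misses by 0.2 kcal/mol: within the allowance. This step is itself among the 81 steps counted.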